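A: A first thought comes from the structures alone: `c12c(c[c:3](cc1CC)[Cl:4])nc(o2)N1CCN(CC1)C.c1(F)cc[c:2]([O-:7])cc1>>C1N(c2oc3c(CC)c[c:3](cc3n2)[O:7][c:2]2ccc(cc2)F)CCN(C)C1.[Cl-:4]`. The forecaster judged the ring to be poorly activated. In kind, the step is an attack by an anionic nucleophile on a halogen-bearing aromatic carbon.

B: What lay behind that judgement?

A: The forecaster reasoned that no strong acceptor could hold negative charge at the positions ortho or para to C3. It thought the amino-substituted oxazole would be electron rich. It argued that the piperazine nitrogen would push density into the heterocycle. It reasoned that the ethyl group would be a weak donor.

B: And the oxygen partner?

A: The forecaster reasoned that the charge of the phenoxide would be delocalised and that the para fluorine would weaken the nucleophile slightly.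

B: What geometry did it picture at the transition state?

A: The forecaster reasoned that a ring unable to stabilise the charge would need both bonds substantially engaged at once. It expected the carbon-chlorine bond to be stretched well beyond its normal length. It expected the forming carbon-oxygen bond to stay longer than the final ether bond.

B: And the barrier?

A: The forecaster assumed the two partners would begin fairly well bound. It reasoned that this binding would add to the barrier measured from them. It expected the charge to concentrate on the ring and then shift to chloride.

B: What does the calculation hold?

A: The origin of both geometries and energies is OrbMol v2 (a neural network potential). The measure is gas-phase free energy (1 atm, 298 K, low modes treated after Grimme), from the complex of both partners.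

B: Take the bond to chlorine.

A: The calculation puts C3-Cl4 at 1.75 Å at the start of the path and C3-Cl4 at 1.92 Å at the saddle point. The guess of 2.12 Å for C3-Cl4 proved 0.20 Å too long.

B: And the bond to oxygen?

A: The optimised structure has a C3-O7 distance of 1.60 Å at the saddle. The forecast of 1.82 Å for C3-O7 proved 0.22 Å too long. Next comes C3-O7 at 1.39 Å at the end of the path.

B: What about the bonding at the saddle point?

A: The charges and the Wiberg bond orders are from GFN2-xTB. The two reacting bonds show a bond order of 0.69 for C3-O7 at the saddle and a bond order of 0.73 for C3-Cl4. Beside them stands a bond order of 1.11 for C2-O7.

B: How do the two sides compare in energy?

A: The step has a reaction energy of -18.1 kcal/mol from start to end of the path, where the products remain together as one complex.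

B: And how high is the saddle point?

A: The reactants face a 29.2 kcal/mol barrier. The blind forecast of 31.0 kcal/mol for the barrier lay 1.8 kcal/mol too high. The barrier starts from one conformer and arrangement of the partners, and a lower one is not ruled out. The potential approximates ωB97M-V in def2-TZVPD. A shift fitted to DFT on similar steps lowered the energy of the saddle point by three tenths of a kcal/mol.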